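Student: When someone quotes "the barrier" for this allyl vinyl ether rearrangement, which number do they mean?

Let us begin with the molecule as drawn, `O=[N+]([O-])/[CH:9]=[CH:3]\[O:5][CH2:4][CH:1]=[CH2:6]`. A nitro group sits on C9, one end of the vinyl unit. C3, its neighbour, carries the ether oxygen O5, and O5 is joined to the methylene carbon C4 of an allyl arm that runs on through C1 to the terminal carbon C6. To reach `O=[N+]([O-])[C@@H:9]([CH2:6][CH:1]=[CH2:4])[CH:3]=[O:5]`, C9-C6 forms and O5-C4 breaks. C3-O5 rises to a double bond and C4-C1 rises to a double bond. C9-C3 drops to a single bond and C1-C6 drops to a single bond. At the saddle point the reacting atoms form a ring of six atoms, in the boat shape.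

What would one expect without a computer? The forecaster reasoned that the oxygen pushes electron density through the vinyl unit into the nitro group and that this stabilises the reactant. It reasoned that the product lacks this conjugation, so the gain from the new carbonyl group should be partly used up. For the climb, the forecaster thought that the nitro group would stabilise a polarised forming bond and that the boat shape would cost extra through eclipsing and poorer overlap.

Now a convention is needed: unless something else is named, an energy here is an electronic energy at ωB97M-V/def2-TZVP on geometries from B3LYP-D3(BJ)/def2-SVP in the gas phase, and a barrier is counted from the reactant at its lowest located minimum. For the saddle point the calculation gives a 34.0 kcal/mol barrier in electronic energy above the reactant at its lowest located minimum at ωB97M-V/def2-TZVP//B3LYP-D3(BJ)/def2-SVP in the gas phase. On the climb, the blind forecast of 30.0 kcal/mol for the barrier in electronic energy above the reactant at its lowest located minimum at ωB97M-V/def2-TZVP//B3LYP-D3(BJ)/def2-SVP in the gas phase came out 4.0 kcal/mol too low. Across the whole step one finds a reaction energy in electronic energy between the separate, relaxed molecules of the two sides at ωB97M-V/def2-TZVP//B3LYP-D3(BJ)/def2-SVP in the gas phase that comes to -19.2 kcal/mol. The blind forecast of -13.0 kcal/mol for the reaction energy in electronic energy between the separate, relaxed molecules of the two sides at ωB97M-V/def2-TZVP//B3LYP-D3(BJ)/def2-SVP in the gas phase came out 6.2 kcal/mol too high.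

That was one kind of energy. Moving along the kinds, going from electronic energy to electronic energy with zero-point energy at B3LYP-D3(BJ)/def2-SVP in the gas phase lowers the barrier, counted from the reactant at its lowest located minimum, by 1.5 kcal/mol. The enthalpy of activation is the difference in enthalpy between the transition state and the reactant, that is, electronic energy with zero-point and thermal terms added on both sides. For it, going from electronic energy to enthalpy at B3LYP-D3(BJ)/def2-SVP in the gas phase lowers the barrier, counted from the reactant at its lowest located minimum, by 1.9 kcal/mol. With harmonic free energy the same saddle point has a 33.7 kcal/mol barrier in free energy (harmonic, 1 atm) above the reactant at its lowest located minimum at ωB97M-V/def2-TZVP//B3LYP-D3(BJ)/def2-SVP in the gas phase. With the low modes treated differently and the other standard state, it shows a 33.1 kcal/mol barrier in free energy (low modes after Grimme, 1 M) above the reactant at its lowest located minimum at ωB97M-V/def2-TZVP//B3LYP-D3(BJ)/def2-SVP in the gas phase.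

Next, the level of theory: with the saddle point and the minima on both sides kept as optimised at B3LYP-D3(BJ)/def2-SVP, the barrier in electronic energy above the reactant at its lowest located minimum in the gas phase comes to 28.3 kcal/mol at B3LYP-D3(BJ)/def2-SVP, 29.9 kcal/mol at B3LYP/6-31G(d), 35.0 kcal/mol at M06-2X/6-31G(d), 31.9 kcal/mol at PBE0-D3(BJ)/def2-SVP and 34.0 kcal/mol at ωB97M-V/def2-TZVP. Against the geometry's own level, in electronic energy in the gas phase, the change from B3LYP-D3(BJ)/def2-SVP to M06-2X/6-31G(d)//B3LYP-D3(BJ)/def2-SVP raises the barrier, counted from the reactant at its lowest located minimum, by 6.7 kcal/mol.

The medium comes at the end. For acetonitrile, going from the gas phase to the SMD (solvation model based on density) continuum model of acetonitrile at B3LYP-D3(BJ)/def2-SVP, in electronic energy, moves the barrier, counted from the reactant at its lowest located minimum, by 0.7 kcal/mol, which counts as about the same. For toluene, going from the gas phase to the SMD (solvation model based on density) continuum model of toluene at B3LYP-D3(BJ)/def2-SVP, in electronic energy, moves the barrier, counted from the reactant at its lowest located minimum, by 0.2 kcal/mol, which counts as about the same.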